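Which groups sit on the reacting atoms, as drawn in `C[C:7](=O)[O:8]/[CH:3]=[CH:1]\[C:2](c1ncco1)=[O:4]>>C[C:7](=O)[O:4]/[C:2](c1ncco1)=[CH:1]\[CH:3]=[O:8]`? An acetyl carbon, C7, sits on the enol oxygen O8. O8 is bonded to C3, C3 is double-bonded to C1, and C1 is joined to C2. C2 bears the ketone oxygen O4 and an oxazole ring.

Which bonds must change? O4-C7 forms and O8-C7 breaks. C2-C1 and C3-O8 each rise to a double bond, while O4-C2 and C1-C3 each drop to a single bond. C3 ends as an aldehyde carbon, and C2 ends as an alkene carbon bearing the ester oxygen and the ring. As drawn, from left to right, this step is a 1,5-shift of an acyl group between the two oxygens of an enol ester of a 1,3-dicarbonyl compound.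

How high should the climb be? The forecaster pictured the acetyl group passing through a cyclic arrangement of C7, O8, C3, C1, C2 and O4, with bond making and bond breaking together. The forecaster reasoned that C7 would have to sit partly bound to both oxygens in a roughly tetrahedral geometry, and that this would be the main cost. The forecaster assumed that the oxazole ring would slow the attack of O4, and that it would also stabilize negative character on the enone fragment. It argued that the shift would demand considerable geometric distortion.

Where should the step end? The forecaster reasoned that exchanging a ketone for an aldehyde carbonyl would cost some stability. A more substituted, more conjugated alkene in the product should pay part of that back. The forecaster concluded that the product would lie above the reactant.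

What comes out for the saddle point? Here the level is ωB97M-V/def2-TZVP//B3LYP-D3(BJ)/def2-SVP in the gas phase, energies are told in electronic energy and a barrier is measured from the reactant at its lowest located minimum, save where something else is named. The calculation finds a barrier of 18.2 kcal/mol at ωB97M-V/def2-TZVP//B3LYP-D3(BJ)/def2-SVP in the gas phase, in electronic energy, above the reactant at its lowest located minimum. The blind forecast of 33.0 kcal/mol for the barrier in electronic energy above the reactant at its lowest located minimum at ωB97M-V/def2-TZVP//B3LYP-D3(BJ)/def2-SVP in the gas phase proved 14.8 kcal/mol too high.

How does the barrier read at other levels? Level after level on the same structures (the saddle point and the minima on both sides, from B3LYP-D3(BJ)/def2-SVP), the barrier in electronic energy above the reactant at its lowest located minimum in the gas phase reads 14.9 kcal/mol at B3LYP-D3(BJ)/def2-SVP, 16.8 kcal/mol at B3LYP/6-31G(d), 15.6 kcal/mol at B3LYP-D3(BJ)/def2-TZVP, 18.7 kcal/mol at ωB97X-D/6-311+G(d,p) and 18.2 kcal/mol at ωB97M-V/def2-TZVP. Each of these can be held against the level of the geometries. Set against B3LYP-D3(BJ)/def2-SVP, B3LYP/6-31G(d)//B3LYP-D3(BJ)/def2-SVP raises the barrier, counted from the reactant at its lowest located minimum, by 1.9 kcal/mol; both barriers are in electronic energy in the gas phase. Then, set against B3LYP-D3(BJ)/def2-SVP, B3LYP-D3(BJ)/def2-TZVP//B3LYP-D3(BJ)/def2-SVP moves the barrier, counted from the reactant at its lowest located minimum, by 0.7 kcal/mol: the two values count as about the same; both barriers are in electronic energy in the gas phase. And set against B3LYP-D3(BJ)/def2-SVP, ωB97X-D/6-311+G(d,p)//B3LYP-D3(BJ)/def2-SVP raises the barrier, counted from the reactant at its lowest located minimum, by 3.8 kcal/mol; both barriers are in electronic energy in the gas phase.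

Where does the step lead? The path ends with a reaction energy of 1.2 kcal/mol at ωB97M-V/def2-TZVP//B3LYP-D3(BJ)/def2-SVP in the gas phase, in electronic energy, between the minima at the two ends of the path. The step shows a reaction energy of 2.1 kcal/mol at ωB97M-V/def2-TZVP//B3LYP-D3(BJ)/def2-SVP in the gas phase, in electronic energy, between the reactant and the product, each at its lowest located minimum. The path also carries a reaction energy of 0.4 kcal/mol at B3LYP-D3(BJ)/def2-SVP in the gas phase, in electronic energy, between the minima at the two ends of the path. The blind forecast of 3.0 kcal/mol for the reaction energy in electronic energy between the reactant and the product, each at its lowest located minimum at ωB97M-V/def2-TZVP//B3LYP-D3(BJ)/def2-SVP in the gas phase proved 0.9 kcal/mol too high, which counts as a hit.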